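In `C/[C:5](=C/N)[C:1](C)(N)[C-:3]=[NH2+:8]>>C[C:5](=C/N)/[C:3]([NH2:8])=[C:1](\C)N`, C3-C5 forms and C1-C5 breaks. Sorted by what happens to the bonds, this step stands with steps that start from one molecule, from a public data set, recomputed alike, in which likewise a carbon-carbon bond forms, a carbon-carbon bond breaks, a carbon-carbon single bond becomes a double bond and a carbon-nitrogen double bond becomes a single bond. For the class it counts which bonds change and which of them share an atom, nothing else in the molecule; no member has more than 10 non-hydrogen atoms. The reactant is an open-chain, overall neutral molecule with two formal charges, a negative one on C3 and a positive one on N8. C3 carries no hydrogen and has two neighbours, C1 and N8; N8 is joined to it by a double bond and bears two hydrogens. C1 is a saturated carbon whose four substituents are a methyl group, an amino group, C3 and C5. C5 bears a methyl group and stands in a carbon-carbon double bond to a carbon that carries an amino group. This alkenyl unit, attached through C5, passes from C1 to the adjacent C3. At the saddle point C1, C3 and C5 form a three-membered ring of reacting atoms, with N8 outside it. C3-N8 drops to a single bond, and C3-C1 rises to a double bond. The product is a diene free of formal charges, in which C3 bears the amino group of N8 and the new bond to C5, while C1 bears its methyl and amino groups on the new double bond. Counted from the minimum at the reactant end of the path: electronic energies, gas phase, geometries from B3LYP-D3(BJ)/def2-SVP throughout. At M06-2X/def2-TZVP this step's barrier is 21.4 kcal/mol, at ωB97M-V/def2-TZVP 23.5 kcal/mol: a move by +2.1 kcal/mol. Of its class 137 steps are computed alike: for them that move has a median of +2.1 kcal/mol, and eight of ten lie between +1.2 kcal/mol and +2.8 kcal/mol: this step lies inside that span. For a next step of this class computed alike, add the class's median to its barrier at M06-2X/def2-TZVP and allow 0.9 kcal/mol either way for the barrier at ωB97M-V/def2-TZVP: eight of ten or more of the counted steps lay inside. This step's own barriers, 21.4 kcal/mol at M06-2X/def2-TZVP and 23.5 kcal/mol at ωB97M-V/def2-TZVP, differ by 2.1 kcal/mol; once the median is added the distance is 0.0 kcal/mol (the sum: 23.5 kcal/mol): within the allowance. This step is one of the 137 steps counted.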